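In `C(F)(F)(F)c1cc(cc(c1)C#Cc1sc2CN(S(=O)(c2c1)=O)[CH:9]CC)C(F)(F)F.O(C(=O)[CH:2]=[CH2:4])C>>COC([CH:2][CH2:4][C@@H:9](N1S(=O)(=O)c2c(C1)sc(c2)C#Cc1cc(cc(c1)C(F)(F)F)C(F)(F)F)CC)=O`, C9 carries an ethyl group, one hydrogen and the ring nitrogen. That nitrogen is bonded to the sulfonyl group of a five-membered ring fused to a thiophene, and the thiophene bears an alkyne linked to an aryl ring with two trifluoromethyl groups, several bonds from C9. In the methyl acrylate, C4 is the terminal methylene carbon, while C2 carries one hydrogen and the ester group. As drawn, the step is an addition of a carbon radical to an alkene that bears an acceptor group. One bond forms, C9-C4, and no bond breaks. C4-C2 becomes single. As drawn, the radical carbon of the product is C2, next to the ester group.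

The structures leave the geometry open: how close do C9 and C4 come at the transition state, and how long is C4-C2 there? They leave the energy open as well.

The alkene bond of the methyl acrylate shows a C4-C2 distance of 1.33 Å at the start of the path. Across the forming contact, the computation returns C9-C4 of length 2.31 Å at the transition state, beside C4-C2 of length 1.36 Å in the transition state. The new bond and the former alkene bond then measure a C9-C4 distance of 1.55 Å at the path's end and a C4-C2 distance of 1.48 Å at the product end.

How high does the barrier lie, and what energy separates the two sides of the step? Behind geometries and energies stands the neural network potential OrbMol v2. Throughout, the measure is gas-phase electronic energy, from the two partners' complex. The climb comes out as a 3.4 kcal/mol barrier. For the step as a whole, the computed result is a -21.3 kcal/mol reaction energy between the path's two minima. Only one starting arrangement and conformer of the partners was followed. The potential was trained to match ωB97M-V with def2-TZVPD.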